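`[CH:8]#[N+:1][O-:4].CS[CH:7]=[CH2:9]>>CS[C@H:7]1[O:4][N:1]=[CH:8][CH2:9]1`

`O=[N+]([O-])c1ccc([C:8]#[N+:1][O-:4])cc1.CS[CH:7]=[CH2:9]>>CS[C@@H:7]1[O:4][N:1]=[C:8](c2ccc([N+](=O)[O-])cc2)[CH2:9]1`

As drawn, from left to right, either reaction is a 1,3-dipolar cycloaddition of a nitrile oxide to an alkene.

Same in both: the alkene partner, methyl vinyl sulfide, `[CH2:9]=[CH:7]SC`. Its sulfur sits on C7, and C9 is the terminal methylene end. The reacting part of the nitrile oxide is also shared: C8 is triple-bonded to N1, N1 carries the formal plus charge and O4 the formal minus charge. Two bonds form in each reaction, C8-C9 and O4-C7. The alkene bond C9-C7 drops to a single bond. C8-N1 is drawn triple in the reactant and double in the product. No bond breaks as drawn.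

Now the one change. In the hydrogen member, C8 carries a hydrogen atom, and the dipole is the parent nitrile oxide, `[CH:8]#[N+:1][O-:4]`. In the 4-nitrophenyl member, C8 carries a benzene ring with a nitro group across the ring from the carbon bound to C8, `O=[N+]([O-])c1ccc([C:8]#[N+:1][O-:4])cc1`. This group sits directly on C8, an atom that gains a bond in the reaction.

Each product is an isoxazoline, a ring of five atoms running O4, N1, C8, C9, C7. The methylsulfanyl group stays on C7, right next to O4, and C9 is now the ring methylene between C7 and C8. The hydrogen member gives `CS[C@@H:7]1[CH2:9][CH:8]=[N:1][O:4]1`, with its hydrogen atom on C8. The 4-nitrophenyl member gives `CS[C@H:7]1[CH2:9][C:8](c2ccc([N+](=O)[O-])cc2)=[N:1][O:4]1`, with its aryl group on C8.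

At 1.0 kcal/mol or less a gap counts as too close to call; the level B3LYP-D3(BJ)/def2-SVP and the gas phase apply to every barrier here; the geometries come from B3LYP-D3(BJ)/def2-SVP for both kinds of energy, the harmonic frequencies from the same level; either member's barrier starts from the separated molecules; 298.15 K and 1 atm, ideal gas, are the conditions of the free energies; the free energy, unlike the electronic energy, counts that two separate molecules give up free motion to reach one saddle point.

In electronic energy, the hydrogen member has a barrier of 6.6 kcal/mol and the 4-nitrophenyl member one of 4.5 kcal/mol: the two lie 2.1 kcal/mol apart, and the 4-nitrophenyl member has the lower barrier.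

The barriers in free energy are 19.1 kcal/mol for the hydrogen member and 17.9 kcal/mol for the 4-nitrophenyl member: the 4-nitrophenyl member has the lower barrier, by 1.2 kcal/mol.

Going from electronic energy to free energy, the barrier of the hydrogen member moves by +12.5 kcal/mol, that of the 4-nitrophenyl member by +13.4 kcal/mol; the 4-nitrophenyl member's barrier less the hydrogen member's makes a gap of -2.1 kcal/mol before the change and of -1.2 kcal/mol after, a move of 0.9 kcal/mol.

Across 781 counted pairs of 884 reactions in this class, the sizes of the moves have these medians: 13.0 kcal/mol for a barrier, 0.4 kcal/mol for a gap; for eight of ten gaps the move is 0.8 kcal/mol or less; 445 of the pairs have a gap that is called in electronic energy: in free energy the order is kept in 367 of these, turned round in none and too close to call in 78; the count takes in this pair too.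

With a further pair of the class in view, carry the gap over from electronic energy to free energy unchanged and allow 0.8 kcal/mol, which covers eight cases of ten; a single barrier is another matter: its median move, 13.0 kcal/mol, is at least twice the gap's, 0.4 kcal/mol; the 0.8 kcal/mol comes from the spread of the gaps' moves and says nothing of the error of the harmonic treatment.

For this pair the gap's move is 0.9 kcal/mol: beyond the 0.8 kcal/mol that covers eight cases of ten; the pair's order holds: the 4-nitrophenyl member has the lower barrier in electronic energy and in free energy.

How often such an estimate holds was counted on some computed cases of the class; for further cases it may hold less often.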